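`CCC[n:1]1[n:2][n:5][c:6](C(F)(F)F)[n:8]1`

Two bonds have to break, C6-N5 and N1-N2, and no bond forms anywhere in this step: `CCC[n:1]1[n:2][n:5][c:6](C(F)(F)F)[n:8]1>>CCC[N-:1][N+:8]#[C:6]C(F)(F)F.[N:2]#[N:5]`. The starting material is a tetrazole, `CCC[n:1]1[n:2][n:5][c:6](C(F)(F)F)[n:8]1`. Its ring has five members, four nitrogens and one carbon, and as drawn it carries no formal charge. Walk round the ring from the substituted nitrogen and you meet N1, N2, N5, C6, N8, and then N1 again. The ring holds two substituents and nothing else. A propyl group hangs on N1 through its methylene end, and a trifluoromethyl group sits on C6. N2, N5 and N8 carry no group at all.

Cutting the ring at those two places splits it into two fragments. One fragment is the pair N2 and N5, which stay joined and leave as dinitrogen, `[N:2]#[N:5]`, with N2-N5 drawn as a triple bond. The other fragment is the open chain of C6, N8 and N1, and that is the nitrile imine `CCC[N-:1][N+:8]#[C:6]C(F)(F)F`. In this product C6-N8 is drawn as a triple bond, N8 bears a formal positive charge and N1 a formal negative charge. Neither substituent moves. The propyl group stays on N1, now the negatively charged end of the chain, and the trifluoromethyl group stays on C6, now the carbon end of the triple bond. N8, bare in the ring, stands in the middle of the chain, between C6 and N1. One molecule goes in, two come out, and every atom of the starting ring ends up in one of the two products.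

This reaction's class has a card, which rests on 39 reactions of our own computing; each is, as drawn, a loss of dinitrogen from a 2,5-disubstituted tetrazole to a nitrile imine, and has a path that joins its two ends; all of them have an acceptor group, an alkyl group or a substituted alkyl group as their varied group. A barrier counts from the minimum at the reactant end of the path; all energies are electronic, at ωB97M-V/def2-TZVP//B3LYP-D3(BJ)/def2-SVP in the gas phase. The card's barriers have a median of 51.5 kcal/mol; eight of ten lie between 45.7 kcal/mol and 52.9 kcal/mol. How far such an estimate carries, the members show: left out in turn and given the median of the others, they are missed by 2.3 kcal/mol on the mean; for 79% of them the estimate lies within two kcal/mol. For this reaction the estimate, the median of the other members, is 51.4 kcal/mol. Its calculated barrier is 53.3 kcal/mol. That lies over the upper end of the span of the card's middle eight tenths. The estimate missed by 1.9 kcal/mol, too low; that is about as large as the card's mean error of 2.3 kcal/mol. At the saddle point, for C6-N5 eight of ten of the card's reactions have 1.78 Å to 1.83 Å, the card estimates 1.81 Å, and the calculation gives 1.79 Å; for N1-N2 eight of ten of the card's reactions have 2.13 Å to 2.26 Å, the card estimates 2.16 Å, and the calculation gives 2.26 Å. The saddle point is late, judged by how far the bond changes have come.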